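The forecaster could see the structures, the bonds that change, the level and the medium; it could see no number of the calculation. What stood before it was this reaction: `c1(ccccc1)[C@@H]1CC(Nc2c1c(/[NH+:7]=[C:4](/c1ccc(F)cc1)C)n(n2)C)=O.[cH:2]1[c:8](C)[nH:6]cc1.c1c(cccc1)OP(=O)([O-])Oc1ccccc1>>c1cc(ccc1)[C@@H]1CC(=O)Nc2nn(c([NH:7][C@@:4](c3ccc(cc3)F)([C@@H:2]3C=C[NH+:6]=[C:8]3C)C)c12)C.c1(ccccc1)OP(=O)([O-])Oc1ccccc1`.

What happens here is an addition of an indole or pyrrole to an iminium ion, with a phosphate beside both.

What do the structures say by themselves? The one bond that forms is C4-C2, between the iminium carbon C4 and the ring carbon C2. C2 stands next to C8, which bears the methyl group. In the product C4-N7 becomes a single bond, C2-C8 drops to a single bond and C8-N6 becomes double. The diphenyl phosphate stands on both sides as drawn.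

How high should the barrier be? The forecaster reasoned that three substituents around C4 would shield it from attack. It thought the aminopyrazole and the fluoroaryl ring would donate into the cationic centre. It assumed that the bound phosphate would temper the charge. It argued that attack at a beta position of a pyrrole would be less favourable than alpha attack. Other points were expected to pull the opposite way. It thought the methyl group should activate C2. It reasoned that a cation and an electron-rich arene should combine readily. It assumed a small entropic penalty for partners associated in the reactant. The forecaster concluded with one figure for the barrier.

How long should the new bond be at the saddle point? The forecaster reasoned that the step would disrupt the pyrrole ring and would probably be uphill. It expected a fairly late transition state that should stop short of a full bond. It thought the C4-C2 distance should be typical of additions of a cation to an arene.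

What does the step cost, and what is the barrier? Barriers start from the starting minimum, as gas-phase free energy (Grimme's treatment of low modes, at 298 K and 1 atm), unless noted; at the reactant end the molecules form one complex. The origin of energies and coordinates is a neural network potential named OrbMol v2. This step carries a reaction energy of 15.9 kcal/mol, between the two end minima, where the products lie together as an ion pair. The computation returns a barrier of 24.0 kcal/mol. The blind guess of 17.0 kcal/mol for the barrier lies 7.0 kcal/mol under the calculated value. The path was traced from one starting conformer.

What do the changing bonds look like at the saddle point? GFN2-xTB supplied the Wiberg bond orders. The optimised structure shows a C4-C2 bond order of 0.39 at the saddle and a C4-N7 bond order of 1.29. Inside the pyrrole ring it shows a C2-C8 bond order of 1.23 and a C8-N6 bond order of 1.42.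

The remaining question is the length of the new bond. The computed structures have C4-C2 measuring 1.59 Å at the product end and a C4-C2 distance of 2.06 Å at the saddle point. The forecast of 2.05 Å for C4-C2 is 0.01 Å shorter than the calculated value. The potential aims to copy ωB97M-V with def2-TZVPD. A shift fitted to DFT on related steps raised the energy of the saddle point by four tenths of a kcal/mol.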